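Which bonds have to be made and which broken in `COc1ccc([C:8]#[N+:9][CH2-:1])cc1.O=C[CH:3]=[CH2:4]>>COc1ccc([C:8]2=[N:9][CH2:1][C@H:3](C=O)[CH2:4]2)cc1`?

The step drawn here, read from left to right, is a 1,3-dipolar cycloaddition of a nitrile ylide to an alkene.

Two bonds form, C8-C4 and C1-C3, and none of the bonds as drawn breaks outright. C4-C3 drops to a single bond. The carbon-nitrogen triple bond of the ylide stands as a double bond on the product side.

What is the molecule that brings C8 and C1? It is the nitrile ylide `[CH2-:1][N+:9]#[C:8]c1ccc(OC)cc1`, whose three-atom unit runs from C8 through N9 to C1. As drawn, N9 carries a formal positive charge and C1, a methylene carbon, a formal negative charge. C8 bears a para-methoxyphenyl ring.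

What is its partner? It is acrolein, `[CH2:4]=[CH:3]C=O`, which offers the double bond between C3 and C4. C4 is the methylene end of that bond, and C3 bears the formyl group.

What stands on the product side? One neutral molecule, `COc1ccc([C:8]2=[N:9][CH2:1][C@H:3](C=O)[CH2:4]2)cc1`, with a ring of five atoms: C8, N9, C1, C3 and C4. The formal charges of the ylide are gone. C4 now links C3 to C8, and the para-methoxyphenyl ring sits on the carbon of the ring's double bond. C3 has become a stereocentre, drawn in one configuration.

What shape does the transition state take at the formyl group? It is s-trans: the oxygen of the carbonyl group on C3 lies on the side of its bond to C3 away from the double bond C4-C3.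

Both reaction energies are differences between the separate, relaxed molecules of the two sides, product side less reactant side; throughout this class two molecules become one; geometries, harmonic frequencies and energies are all computed at B3LYP-D3(BJ)/def2-SVP in the gas phase; 298.15 K, every species an ideal gas at 1 atm. This step's reaction energy is -70.1 kcal/mol in electronic energy and -51.3 kcal/mol in free energy: a correction of +18.8 kcal/mol. The entropy term alone comes to +14.5 kcal/mol: the product is one molecule where two moved and turned freely, and that motion is now vibration; zero-point energy and thermal enthalpy make up the other +4.3 kcal/mol of the correction. Over 22,021 computed steps of every class in which two molecules become one (up to 28 non-hydrogen atoms), the corrections have their median at +18.1 kcal/mol; +16.1 kcal/mol to +19.7 kcal/mol holds four in five; where no class is known, add 18.1 kcal/mol to the electronic reaction energy and keep a margin of 2.0 kcal/mol. That margin comes from the classes counted, most of them cycloadditions, and does not hold for every class: many steps that join two molecules add only about 15 kcal/mol. +19.4 kcal/mol is the median correction of 262 counted steps of this one class; four in five of them lie from +18.3 kcal/mol to +20.3 kcal/mol; the step told here stands inside that range. The finer rule puts the reaction energy in free energy of a further step of the class at its electronic reaction energy plus 19.4 kcal/mol, margin 1.1 kcal/mol, as far as that range reaches from the median; neither margin says how accurate a reaction energy is at this level: each measures the spread of the correction. On this step the coarser rule gives -52.0 kcal/mol against -51.3 kcal/mol computed: 0.7 kcal/mol apart, inside the coarser rule's margin of 2.0 kcal/mol. By the class's rule the estimate is -70.1 kcal/mol plus 19.4 kcal/mol, or -50.7 kcal/mol: a gap of 0.6 kcal/mol to the computed -51.3 kcal/mol, inside that rule's margin of 1.1 kcal/mol; here the class's rule comes nearer.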